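Which bonds have to be made and broken in `CC(=O)[N-:9][N+:2](C)=[CH2:3].CCC[CH:7]=[CH2:5]>>CCC[C@@H:7]1[CH2:3][N:2](C)[N:9](C(C)=O)[CH2:5]1`, and what margin goes with the barrier of a further step of this class?

The step drawn here, read from left to right, is a 1,3-dipolar cycloaddition of an azomethine imine to an alkene.

Two bonds form, C3-C7 and N9-C5. The drawing shows two double bonds that are used up as well: C3-N2 drops to a single bond, and C7-C5 drops to a single bond. The dipole is a chain of three atoms, C3, N2 and N9. C3 is a methylene end, joined to N2 by the double bond. N2 bears a methyl group and a formal positive charge. N9 bears a formal negative charge and an acetyl group, attached through its carbonyl carbon. The other molecule is a terminal alkene: C5 is its methylene end, and C7 bears one hydrogen and a propyl group. The product is neutral at both nitrogens and has a new saturated five-membered ring, in which N2 and N9 are neighbours. In that ring C3 and C5 are methylene groups, N2 bears the methyl group, N9 bears the acetyl group, and C7, a stereocentre as drawn, bears the propyl group and one hydrogen.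

B3LYP-D3(BJ)/def2-SVP for energies, geometries and harmonic frequencies alike, ideal gases at 298.15 K and 1 atm each; in this class two molecules meet at the saddle point, and barriers count from the separated molecules. A free energy of activation holds more than the electronic barrier: the changes in zero-point energy and thermal enthalpy, and the entropy change times minus the temperature. This step's barrier goes from 7.6 kcal/mol in electronic energy to 21.8 kcal/mol in free energy: by +14.2 kcal/mol. At the saddle point the two partners travel and tumble as one body; the free motion that is lost shows in the entropy term, +13.3 kcal/mol by itself. +14.6 kcal/mol is the median correction over 101 of the class's steps, and +13.8 kcal/mol to +15.4 kcal/mol holds four in five of them; the step told here lies inside that range. A margin of 0.8 kcal/mol around the electronic barrier plus 14.6 kcal/mol took in at least four in five of these steps: keep it for a further step. On this step the rule predicts 22.2 kcal/mol, the calculation finds 21.8 kcal/mol, 0.4 kcal/mol away, inside the margin.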